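`FC(F)(F)c1cccc([N:9]=[N+:8]=[N-:4])c1.N#C[C:1](C#N)=[CH2:2]`

Start with the azide. Its chain of three nitrogens runs N9, N8, N4. N9 carries an aryl ring, and that ring bears a trifluoromethyl group meta to N9. N8 stands in the middle of the chain with a formal positive charge, and N4 ends the chain with a formal negative charge and carries no further group. In the alkene, C1 bears two cyano groups and C2 is a methylene end with its two hydrogens. C1 and C2 are joined by the double bond.

As drawn, the reaction is `FC(F)(F)c1cccc([N:9]=[N+:8]=[N-:4])c1.N#C[C:1](C#N)=[CH2:2]>>N#C[C:1]1(C#N)[N:4]=[N:8][N:9](c2cccc(C(F)(F)F)c2)[CH2:2]1`. As drawn, from left to right, this step is a 1,3-dipolar cycloaddition of an azide to an alkene.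

Reading the two sides against each other, N9 ends up bonded to C2 and N4 ends up bonded to C1. Two bonds form, N9-C2 and N4-C1, and C2-C1 and N9-N8 each drop to a single bond. The cyano groups stay on C1 and the aryl ring stays on N9, so the methylene end meets the nitrogen with the aryl ring, and the carbon with the cyano groups meets the terminal nitrogen. The product has a five-membered ring of three nitrogens and two carbons.

What the drawing leaves open is the energy along the way. Here the level is B3LYP-D3(BJ)/def2-SVP in the gas phase, energies are told in electronic energy and a barrier is measured from the complex of the two partners, save where something else is named. Bond orders are Wiberg bond orders in the IAO basis. The path has a single stage. The pairs to watch are N9 with C2 and N4 with C1. 4% into the stretch of the path in which the bonds change, the electronic energy at B3LYP-D3(BJ)/def2-SVP in the gas phase stands at 7.2 kcal/mol above the complex of the two partners; N9-C2 is 2.43 Å long (bond order 0.09), N4-C1 is 2.85 Å long (0.03).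

Where on the way does the transition state lie? The transition state lies at 47% of the stretch of the path in which the bonds change.

How high does the energy stand there? The calculation gives the step a barrier that comes to 17.8 kcal/mol in electronic energy above the complex of the two partners at B3LYP-D3(BJ)/def2-SVP in the gas phase. Beside it stands a barrier that comes to 21.0 kcal/mol in electronic energy above the complex of the two partners at ωB97M-V/def2-TZVP//B3LYP-D3(BJ)/def2-SVP in the gas phase.

How far have the two forming bonds come at the transition state? At the transition state the two forming bonds stand, on average, at 37% of their change in bond order; under 40% counts as early and over 60% as late, so it is early; the per cent of the stretch measures something else, the place on the way.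

Beyond the saddle point, the atoms to read again are N9, C2, N4 and C1. 75% into the stretch of the path in which the bonds change, the electronic energy at B3LYP-D3(BJ)/def2-SVP in the gas phase stands at 6.7 kcal/mol above the complex of the two partners; N9-C2 is 1.58 Å long (bond order 0.85), N4-C1 is 2.05 Å long (0.55). The point at 75% of that stretch is not the path's end: its energy stands 16.8 kcal/mol above the minimum at the product end of the path. The step has a reaction energy of -10.1 kcal/mol in electronic energy between the minima at the two ends of the path at B3LYP-D3(BJ)/def2-SVP in the gas phase.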